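What does this step do to the five-membered ring, and how high is its barrier?

Start with the drawing: `CC(C)Cc1cccc(-[c:7]2[n:5][s:9][c:2](=O)[o:8]2)c1>>CC(C)Cc1cccc([C:7]#[N+:5][S-:9])c1.O=[C:2]=[O:8]`. On the left stands a five-membered ring of C7, N5, S9, C2 and O8. C7 carries an aryl ring, and that aryl ring bears an isobutyl group in the meta position. N5 is next to C7 and carries no group of its own. S9 is next to N5 and carries none either. C2 stands between S9 and O8 and bears an exocyclic carbonyl oxygen. O8 closes the ring back to C7. So the one carbon substituent on the ring stands on C7, and the other end of the ring, C2 with its two oxygens, already holds the atoms of the small product on the right.

Now trace the two sides. On the right there are two molecules, and their atoms can be followed back one by one. C2, O8 and the carbonyl oxygen make up carbon dioxide. C7, N5 and S9 stay linked in a row, with the aryl ring still on C7: this is a nitrile sulfide, with a formal positive charge on N5 and a formal negative charge on S9. Two ring bonds must therefore break. C7-O8 breaks, and S9-C2 breaks. No new connection appears between atoms that were apart on the left. C2-O8 stays as a link and rises to a double bond, so C2 ends with two double bonds to oxygen. C7-N5 stays as a link too and is drawn as a triple bond on the right. The link between nitrogen and sulfur remains, and the isobutyl group and the aryl ring stand outside all these changes. The five ring atoms thus split into a group of three and a group of two.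

What remains is the height of the pass between the two sides.

Energies are electronic, at B3LYP-D3(BJ)/def2-SVP; the barrier is counted from the minimum at the reactant end of the path; each number in a solvent rests on single points at the gas-phase geometries and is set against the gas phase; 0.5 kcal/mol or less counts as about the same. The calculation finds a barrier of 33.5 kcal/mol in the gas phase for the loss of carbon dioxide from the ring. With the conductor-like model, acetonitrile lowers the barrier by 1.3 kcal/mol; toluene lowers it by 0.7 kcal/mol. The two ring bonds C7-O8 and S9-C2 break on the path through this one saddle point. With SMD, acetonitrile lowers the barrier by 1.6 kcal/mol; toluene lowers it by 1.0 kcal/mol. The conductor-like model and SMD lie within 0.5 kcal/mol of each other in the barrier, for each solvent. The aryl ring stays on C7 from one end of the path to the other. Charges are IAO charges. The labelled atoms are the ring atoms C2, N5, C7, O8 and S9 as drawn: C7-O8 and S9-C2 break, C7-N5 is drawn as a triple bond in the product, and C2-O8 rises to a double bond. Signs aside, the labelled atoms bear 0.19 e less charge at the transition state than at the reactant end of the path. Take 100 steps computed alike whose labelled atoms bear over 0.10 e less charge, signs aside, at the transition state: acetonitrile in the conductor-like model lowers the barrier in 31 of them, leaves it about the same in 35 and raises it in 34; this step is among the 31 with the lower barrier; in SMD acetonitrile lowers this step's barrier. This step's gas-phase barrier is better taken from ωB97M-V/def2-TZVP, which on the same geometries gives 41.0 kcal/mol.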